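The forecaster could see the two drawn molecules, the list of bonds that change, and the method that was to be used. It could see no energy, no distance and no bond order. The reaction as drawn is `CC[C:9]#[N:2].O[CH:3]([OH:5])[CH3:7]>>O[CH:3]=[O:5].CC/[C:9](=[N:2]/[H])[CH3:7]`, and partner A is `[CH3:7][CH:3](O)[OH:5]`, which bears C3, H5, O5 and C7, and partner B is `CC[C:9]#[N:2]`, which bears N2 and C9. On the drawn structures a methyl group, C7, leaves one molecule for the other, and the hydroxyl hydrogen H5 goes with it. C3-C7 breaks and O5-H5 breaks. C7-C9 forms and H5-N2 forms. The two products are `O=CO` and `[H]/N=C(\C)CC`. The reacting atoms close a ring of six at the transition state.

The forecaster reasoned that a methyl group is a poor group to hand over in a cyclic transfer of this kind. It argued that the methyl carbon has no low-lying orbital to bridge two carbons at once, so that it would sit a long way from both. The forecaster judged the nitrile carbon to be a weak acceptor for a neutral alkyl group, and it judged the nitrogen to be only a middling base for the hydroxyl proton. It thought that the plain saturated groups on C3 and C9 would give no help. From all this it expected a very high barrier. The methyl was expected to lie roughly midway between its old and its new carbon, so the forming carbon-carbon bond should be long. The forecaster thought that hydrogen bridges easily, so that the new bond to nitrogen would be closer to its final length. With the carbon transfer partway and the proton on the move, it expected a transition state near the middle of the path.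

Now to the optimised saddle point, starting with the methyl group. On the way in, the geometry has C7-C9 measuring 2.16 Å at the transition state, against C7-C9 measuring 1.51 Å at the product end of the path. On this distance, the blind forecast of 2.25 Å for C7-C9 at the transition state came out 0.09 Å too long, which counts as a hit. The old bond of the methyl group appears as C3-C7 measuring 2.13 Å, having started as C3-C7 measuring 1.52 Å at the reactant end of the path.

The hydrogen comes next. The calculation finds H5-N2 measuring 1.28 Å at the transition state, and H5-N2 measuring 1.03 Å at the product end of the path. The blind forecast of 1.30 Å for H5-N2 at the transition state came out 0.02 Å too long, which counts as a hit. Its bond to oxygen stands as O5-H5 measuring 1.19 Å, set against O5-H5 measuring 0.98 Å at the reactant end of the path.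

How far along is each bond? A word on definitions: charges are IAO charges and bond orders are Wiberg bond orders in the IAO basis, at B3LYP-D3(BJ)/def2-SVP. For the methyl transfer, C3-C7 has made 56% of its change in bond order at the transition state, while C7-C9 has made 36% of its change in bond order. For the hydrogen, O5-H5 has made 47% of its change in bond order and H5-N2 has made 46% of its change in bond order. Over the whole set, on average the four forming and breaking bonds stand at 46% of their change in bond order. Regarding the place of the saddle point on the path, the blind forecast that the transition state would be central holds: this is a central transition state.

That leaves the energies. The convention is this: energies are given in electronic energy at ωB97M-V/def2-TZVP//B3LYP-D3(BJ)/def2-SVP in the gas phase, unless something else is named, and a barrier is counted from the complex of the two partners. What it costs to bend each molecule into shape can be asked separately, and the electronic distortion energy of partner B at B3LYP-D3(BJ)/def2-SVP in the gas phase, 11.6 kcal/mol, is smaller than that of partner A, 85.8 kcal/mol. From end to end the step has a reaction energy in electronic energy between the minima at the two ends of the path at ωB97M-V/def2-TZVP//B3LYP-D3(BJ)/def2-SVP in the gas phase that comes to -12.3 kcal/mol. The climb itself comes out as a barrier in electronic energy above the complex of the two partners at ωB97M-V/def2-TZVP//B3LYP-D3(BJ)/def2-SVP in the gas phase that comes to 80.0 kcal/mol. Against that figure, the blind forecast of 65.0 kcal/mol for the barrier in electronic energy above the complex of the two partners at ωB97M-V/def2-TZVP//B3LYP-D3(BJ)/def2-SVP in the gas phase came out 15.0 kcal/mol too low.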